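Which bonds change in the step `CO/[C:3]([C:1](=[OH+])[CH:8]=[CH2:6])=[CH:9]\Cl>>CO[C:3]1=[C:1](O)[CH+:8][CH2:6][C@H:9]1Cl`, and what sits at its reacting atoms?

The chlorine atom sits on C9 and the methoxy group on C3, the neighbour of C9, while the protonated carbonyl carbon C1 stands between C3 and C8, and C6 is the methylene end of the vinyl group on C1. As drawn, from left to right, this step is a Nazarov cyclisation.

The reactant is an open-chain cation with five carbons in a row: C9, C3, C1, C8 and C6. Its formal positive charge stands on the oxygen attached to C1, and that oxygen carries one hydrogen and is double-bonded to C1. C3-C9 and C6-C8 are the two carbon-carbon double bonds of the chain, and C1 stands between them. C9 and C6 are the two ends of the chain, and C9 bears one hydrogen beside its chlorine.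

One bond forms: C6-C9 joins the two chain ends. C6-C8 drops to a single bond, and C3-C9 drops to a single bond.

The new bond closes a five-membered ring of C3, C1, C8, C6 and C9 in `CO[C:3]1=[C:1](O)[CH+:8][CH2:6][C@H:9]1Cl`. In this ring, C9 bears chlorine and one hydrogen and is drawn with a defined configuration, and C6 is a methylene group. C8 bears one hydrogen and the formal positive charge. C1 carries a neutral hydroxyl group, and the ring double bond joins the carbon bearing that hydroxyl group to the carbon bearing the methoxy group.

Gas phase, electronic energies, barriers from the reactant at its lowest located minimum; the geometries come from B3LYP-D3(BJ)/def2-SVP.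

Between B3LYP/def2-SVP and B3LYP-D3(BJ)/def2-SVP this step's barrier moves by -1.2 kcal/mol: from 19.1 kcal/mol to 17.9 kcal/mol.

The 133 steps of its class computed alike show -1.4 kcal/mol in the median for that change, eight of ten between -2.2 kcal/mol and -0.6 kcal/mol: this step lies inside that span.

In eight of ten or more of these steps the class's median, added to the barrier at B3LYP/def2-SVP, gave the barrier at B3LYP-D3(BJ)/def2-SVP to within 0.8 kcal/mol: on a next step of the class computed alike allow for that much.

This step's own sum, 17.7 kcal/mol, misses its barrier at B3LYP-D3(BJ)/def2-SVP by 0.2 kcal/mol: within the allowance; without the median added the miss is 1.2 kcal/mol; this step is one of the 133 steps counted.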